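`[H]/N=C(/C)[CH2:3][C-:1]=[NH2+:2]`

What stays the same has to be settled before anything is compared. In both reactions a carbon C1, drawn with a negative formal charge, is doubly bonded to a positively charged nitrogen N2 that bears two hydrogens, and its other neighbour is C3. H3 leaves C3 and arrives at C1: C3-H3 breaks and C1-H3 forms. The neighbouring bonds adjust in the drawing: C3-C1 rises to a double bond and N2-C1 drops to a single bond. C1, C3 and H3 make up a ring of three atoms at the transition state, and N2 stands outside it.

What is changed? Only the group on C3, the atom that gives up the hydrogen. One reaction, `[H]/N=C(/C)[CH2:3][C-:1]=[NH2+:2]>>[H]/N=C(C)\[CH:3]=[CH:1]/[NH2:2]`, has a 1-iminoethyl group there; the other, `C[CH2:3][C-:1]=[NH2+:2]>>C/[CH:3]=[CH:1]\[NH2:2]`, has a methyl group. The change sits directly on an atom that loses a bond and one atom away from the carbon that receives H3.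

Three things are open. How high is each barrier? What does each transition state look like around C3? Where does each step end?

An energy needs its convention stated beforehand: unless something else is named, an energy here is an electronic energy at ωB97M-V/def2-TZVP on geometries from B3LYP-D3(BJ)/def2-SVP in the gas phase, and a barrier is counted from the minimum at the reactant end of the path. With that fixed, the calculation finds that going from the methyl member to the 1-iminoethyl member raises the barrier in electronic energy above the minimum at the reactant end of the path at ωB97M-V/def2-TZVP//B3LYP-D3(BJ)/def2-SVP in the gas phase by 2.5 kcal/mol, from 27.9 kcal/mol to 30.4 kcal/mol.

Does the geometry's own method tell of the same two barriers? The 1-iminoethyl member has a barrier of 28.4 kcal/mol in electronic energy above the minimum at the reactant end of the path at B3LYP-D3(BJ)/def2-SVP in the gas phase for the 1-iminoethyl member. The methyl member has a barrier of 26.7 kcal/mol in electronic energy above the minimum at the reactant end of the path at B3LYP-D3(BJ)/def2-SVP in the gas phase for the methyl member.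

Now the transition states, and again a definition is needed: bond orders are Wiberg bond orders in the IAO basis and charges are IAO charges, at B3LYP-D3(BJ)/def2-SVP. The varied group stands on C3. The charge to ask about is the one on that atom, and here the charge on C3 at the transition state of the 1-iminoethyl member, -0.24 e, is more negative than that at the transition state of the methyl member, -0.18 e. What about the carbon that takes up the hydrogen? The computed structures show -0.19 e on C1 at the transition state of the 1-iminoethyl member and -0.21 e on C1 at the transition state of the methyl member.

How far have C3-H3 and C1-H3 come, what does H3 itself carry, and how evenly do the bonds change? On these points the two members are about the same in the mean share of their change in bond order that the two forming and breaking bonds have made, the charge on H3 and the synchronicity, all at the transition state. As for the place of the saddle point along the path, the transition state is central in both members.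

The remaining question is where each step ends, and at the product side the reaction energy in electronic energy between the minima at the two ends of the path at ωB97M-V/def2-TZVP//B3LYP-D3(BJ)/def2-SVP in the gas phase for the 1-iminoethyl member, -33.6 kcal/mol, is lower than that for the methyl member, -31.6 kcal/mol.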